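The bonds to settle in `C[C:9]1(C)[C:8](=O)[O:1][C@H:5]1c1ncco1>>C[C:9](C)=[C:8]=O.c1coc([CH:5]=[O:1])n1` are C9-C5 and O1-C8, and both have to break. The step drawn here, read from left to right, is a [2+2] cycloreversion of a beta-lactone to a ketene and a carbonyl compound. On the left stands one molecule, `C[C:9]1(C)[C:8](=O)[O:1][C@H:5]1c1ncco1`, a beta-lactone whose four-membered ring runs from C9 to C8 to O1 to C5 and back to C9. C8 is the lactone carbonyl carbon, with its oxygen outside the ring and O1 inside it. C9 carries two methyl groups. C5 carries one hydrogen and an oxazole ring, joined through the oxazole carbon that lies between the ring nitrogen and the ring oxygen, and C5 is a stereocentre as drawn. On the right stand two molecules. `C[C:9](C)=[C:8]=O` is dimethylketene, made up of C9, C8 and the groups they carry. `[O:1]=[CH:5]c1ncco1` is the oxazole aldehyde, with C5 as the aldehyde carbon and O1 as its oxygen. No pair of atoms that was apart in the lactone is newly joined. C9-C8 rises to a double bond, and C8 now has a double bond on each side. C5-O1 rises to a double bond, and the stereocentre at C5 is gone. The geometries come from B3LYP-D3(BJ)/def2-SVP and stay the same at both levels; the energies are electronic, in the gas phase; each reaction energy is taken between the separate, relaxed molecules of the two sides. For this step the calculation gives a reaction energy of 27.8 kcal/mol at B3LYP/def2-SVP and of 34.2 kcal/mol at B3LYP-D3(BJ)/def2-SVP: the reaction energy shifts by +6.4 kcal/mol. Over 167 counted steps of this class, the same change of level shifts the reaction energy by +5.4 kcal/mol in the median, by +3.8 kcal/mol to +6.6 kcal/mol in eight of ten; this step, one of those counted, lies inside that span. Given a further step of the class, add 5.4 kcal/mol to its reaction energy at B3LYP/def2-SVP to estimate the one at B3LYP-D3(BJ)/def2-SVP, give or take 1.6 kcal/mol, as far as that span reaches from the median; the margin tells how well the one level can stand in for the other in this class, not how accurate either is. Applied to this step, the rule turns 27.8 kcal/mol into 33.2 kcal/mol (plus 5.4 kcal/mol); the value computed at B3LYP-D3(BJ)/def2-SVP is 34.2 kcal/mol; the difference, 1.0 kcal/mol, is inside the margin.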